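The forecaster thought at once of a single event in which the three-atom unit of one molecule adds across the triple bond of the other. What has to be settled first is who is who: partner A is `C[N-:8][N+:1]#[C:3]C(F)(F)F`, which bears N1, C3 and N8, and partner B is `C[C:6]#[C:9]COC`, which bears C6 and C9. As drawn, C3 carries the trifluoromethyl group, N8 carries a methyl group and the formal negative charge, and N1 between them carries the formal positive charge. On the alkyne, C9 bears the methoxymethyl group and C6 a methyl group. Two bonds form, C3-C9 and N8-C6, and the product is a five-membered ring.

How did the reasoning go from there? The forecaster reasoned that the trifluoromethyl group should make C3 the electrophilic end, while N8 should stay the nucleophilic end. It thought the alkyne would be only mildly polarised, with C6 expected to hold slightly more electron density than C9, a ranking that is probably mistaken, as the methoxymethyl group should draw the π electrons towards C9. Going by its own ranking, the forecaster judged that this pairing of ends would give little polar help, so the barrier should be governed mostly by the cost of bending two linear molecules. The forecaster assumed a reactive dipole and an alkyne that should bend cheaply, and it reasoned that the barrier would therefore be moderate. For the geometry, the forecaster argued that the carbon-carbon contact should be the shorter of the two and the carbon-nitrogen contact the longer. The forecaster inferred that the electrophilic C3 would reinforce that difference. The forecaster reasoned that the product ring should make the reaction strongly exothermic, so the saddle point would come early.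

What must be known before any of this can be weighed? That the stationary point is a genuine saddle point and what moves in it. The optimised structure has a single imaginary frequency of 286i cm-1, and the reacting atoms form a ring of five atoms there. Within that motion, of the stretching of the two forming bonds in the imaginary mode, C3-C9 makes up 59%, and of the stretching of the two forming bonds in the imaginary mode, N8-C6 makes up 41%.

How close have the carbon ends come? The saddle point shows C3-C9 at 2.35 Å at the transition state. The forecast of 2.25 Å for C3-C9 is 0.10 Å shorter than the calculated value and counts as a hit. For scale, the finished ring has C3-C9 at 1.42 Å at the product end of the path.

And the nitrogen end? The same structure has N8-C6 at 2.49 Å at the transition state. On this distance, the forecast of 2.55 Å for N8-C6 is 0.06 Å longer than the calculated value and counts as a hit. The ring ends up with N8-C6 at 1.37 Å at the product end of the path.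

Distances alone do not say how much bonding there is, and for that a definition is needed: charges are IAO charges and bond orders are Wiberg bond orders in the IAO basis, at B3LYP-D3(BJ)/def2-SVP. With that settled, the bond order of C3-C9 at the transition state, 0.21, and that of N8-C6, 0.16, are about the same. Measured against the whole change of each bond, C3-C9 has made 16% of its change in bond order at the transition state, and N8-C6 has made 13% of its change in bond order. For the pair, the two forming bonds have made 15% of their change in bond order on average. Where does that place the saddle point along the path? The blind forecast that the transition state would be early holds: the transition state is early.

How high is the climb, and counted from where? A convention comes before any value: energies are given in electronic energy at ωB97M-V/def2-TZVP//B3LYP-D3(BJ)/def2-SVP in the gas phase, unless something else is named, and a barrier is counted from the complex of the two partners. What lies at the far end of the path is a -114.6 kcal/mol reaction energy in electronic energy between the minima at the two ends of the path at ωB97M-V/def2-TZVP//B3LYP-D3(BJ)/def2-SVP in the gas phase. Does a surrounding medium change the climb? In the calculation, going from the gas phase to the SMD (solvation model based on density) continuum model of acetonitrile at B3LYP-D3(BJ)/def2-SVP, in electronic energy, raises the barrier, counted from the complex of the two partners, by 1.3 kcal/mol. The geometry's own method yields a 10.0 kcal/mol barrier in electronic energy above the complex of the two partners at B3LYP-D3(BJ)/def2-SVP in the gas phase. The reference method then returns a 12.4 kcal/mol barrier in electronic energy above the complex of the two partners at ωB97M-V/def2-TZVP//B3LYP-D3(BJ)/def2-SVP in the gas phase. Set against that number, the blind forecast of 13.0 kcal/mol for the barrier in electronic energy above the complex of the two partners at ωB97M-V/def2-TZVP//B3LYP-D3(BJ)/def2-SVP in the gas phase lies 0.6 kcal/mol over the calculated value and counts as a hit.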